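`C/[N:7]=[N+:1](\C)[N-:5]C.C[C:4]#[C:9]Br`

Two bonds have to be made, N7-C4 and N5-C9, and nothing has to be broken outright. The rest of the work is in bond order: N7-N1 drops to a single bond, and C4-C9 drops from a triple to a double bond.

Now look at what carries those atoms. One partner is `C/[N:7]=[N+:1](\C)[N-:5]C`, a chain of three nitrogens with a methyl group on each of them and no hydrogen on any of them. N1 sits in the middle and carries the formal positive charge. N7 is one end of the chain, joined to N1 by the drawn double bond. N5 is the other end, joined to N1 by a single bond, and it carries the formal negative charge.

The other partner is `C[C:4]#[C:9]Br`, a small molecule with a carbon-carbon triple bond between C4 and C9. C4 carries a methyl group and C9 carries a bromine atom, so neither of these two carbons has a hydrogen on it.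

The drawing pairs the ends in one particular way: N7 goes to the carbon with the methyl group, and N5 goes to the carbon with the bromine. At the transition state the reacting atoms form a ring of five atoms.

The product is `C[N:7]1[N:1](C)[N:5](C)[C:9](Br)=[C:4]1C`, and it is drawn with no formal charges. Its ring of five atoms runs N7, N1, N5, C9, C4 and back to N7, so three nitrogens stand in a row next to two carbons. All three methyl groups stay on their nitrogens, with the one on N1 in the middle of the row. C4 keeps its methyl group and C9 keeps its bromine, and these two carbons now share the one double bond of the ring.

As drawn, this reaction is a 1,3-dipolar cycloaddition of an azimine to an alkyne; a card of that class is counted over 36 such reactions that we have computed ourselves, each with a path that joins its two ends; all of them pair an azimine with an internal alkyne or ethyne. The level is ωB97M-V/def2-TZVP//B3LYP-D3(BJ)/def2-SVP in the gas phase, the energies are electronic, and a barrier counts from the separated molecules. Eight of ten barriers of the card lie between 8.0 kcal/mol and 21.5 kcal/mol; the median is 13.7 kcal/mol. Tried on its own members, each left out in turn, the median of the others misses the calculated barrier by 3.5 kcal/mol on the mean; 53% of these estimates lie within two kcal/mol. This reaction's own estimate, made without it, is 13.5 kcal/mol. The barrier from the calculation itself is 26.0 kcal/mol. Among the card's barriers this one lies over the upper end of the span that holds eight of ten. The estimate missed by 12.5 kcal/mol, too low; that is larger than the card's mean error of 3.5 kcal/mol. At the saddle point, N7-C4: between 2.08 Å and 2.20 Å in eight of ten of the card's reactions, 2.15 Å by the card's estimate, 2.25 Å in the calculation; N5-C9: between 2.12 Å and 2.22 Å in eight of ten of the card's reactions, 2.19 Å by the card's estimate, 2.19 Å in the calculation. As judged by how far its bonds have changed, the saddle point is early.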